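The methyl member: `C/[CH:8]=[CH:1]/[CH:7]=[CH2:6].C[C:5]([N+](=O)[O-])=[CH2:4]>>C[C@@H:8]1[CH:1]=[CH:7][CH2:6][CH2:4][C@@:5]1(C)[N+](=O)[O-]`

The trifluoromethyl member: `FC(F)(F)/[CH:8]=[CH:1]/[CH:7]=[CH2:6].C[C:5]([N+](=O)[O-])=[CH2:4]>>C[C@@:5]1([N+](=O)[O-])[C@@H:8](C(F)(F)F)[CH:1]=[CH:7][CH2:6][CH2:4]1`

One class holds both reactions shown: taken from left to right as drawn, either one is a Diels-Alder reaction.

Single change between the two: the group on C8 is a methyl group in the methyl member and a trifluoromethyl group in the trifluoromethyl member. Left-hand side, each member: a diene with double bonds at C6-C7 and C1-C8, with C6 as its methylene end and the varied group on C8 at the other end, plus a nitroalkene with a double bond at C4-C5, C4 being its methylene end and C5 carrying a methyl group and the nitro group. Right-hand side, each member: one molecule, a six-membered carbon ring running C8, C1, C7, C6, C4, C5. For both members the new bonds are C6-C4 and C8-C5. C7-C1 rises to a double bond. C6-C7 drops to a single bond, as do C1-C8 and C4-C5, so those three double bonds are gone, and no pair of atoms bonded on the left-hand side ends up unbonded. The varied group sits directly on C8, an atom whose bonds change, on both sides: on the left-hand side on a diene end, on the right-hand side on a ring carbon, with the new C8-C5 bond joining it to the carbon bearing the nitro group.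

A reaction energy is, for both members, the difference between the separate, relaxed molecules of the two sides, left-hand side subtracted from right-hand side; the four numbers rest on the structures optimised at B3LYP-D3(BJ)/def2-SVP, on which the harmonic frequencies are computed at the same level; reaction energies are ranked with their signs, the more negative being the lower, and not ranked at 1.0 kcal/mol or less apart; the four reaction energies are computed at B3LYP-D3(BJ)/def2-SVP for the gas phase; free energy is meant at 298.15 K, with each molecule as an ideal gas at 1 atm; two molecules end as one in both reactions: translation and rotation are given up for vibration, a loss of entropy that the free energy counts and the electronic energy does not.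

The reaction energies in electronic energy are -45.5 kcal/mol (the methyl member) and -47.4 kcal/mol (the trifluoromethyl member); the trifluoromethyl member's reaction energy is the lower of the two, by 1.9 kcal/mol.

Taken in free energy, the reaction energy is -25.3 kcal/mol in the methyl member's case and -26.9 kcal/mol in the trifluoromethyl member's, so that the trifluoromethyl member lies 1.6 kcal/mol lower.

The difference, the trifluoromethyl member's reaction energy less the methyl member's, is itself a reaction energy: that of a formal exchange, the trifluoromethyl member's reaction run forwards and the methyl member's run backwards.

Between electronic energy and free energy the shifts in reaction energy are +20.2 kcal/mol for the methyl member, +20.5 kcal/mol for the trifluoromethyl member; the difference was -1.9 kcal/mol and becomes -1.6 kcal/mol: a change of 0.3 kcal/mol.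

For this class the count runs over 3,577 pairs, which draw on 3,821 reactions: a pair's difference changes by a median of 0.4 kcal/mol, against 18.9 kcal/mol for a reaction energy alone, both as sizes; in eight pairs out of ten the change is 0.8 kcal/mol or less; ranking is possible in electronic energy for 2,301 pairs: in free energy the ranking comes out the same in 2,071, opposite in none, too close to call in 230; this pair is part of that count.

If the pair is a new one of this class, the difference in free energy can be put equal to the one in electronic energy, a rule that is off by 0.8 kcal/mol or less eight times out of ten; in 2,071 of the 2,301 ranked pairs the lower member stays the same; one reaction energy alone shifts by 18.9 kcal/mol in the median, at least double the 0.4 kcal/mol of a difference; agreement between the two settings is counted; the accuracy of the harmonic treatment is a separate matter.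

This pair's own difference changes by 0.3 kcal/mol between the two settings, within the rule's 0.8 kcal/mol; in electronic energy as in free energy, the lower reaction energy belongs to the trifluoromethyl member.

How often such an estimate holds was counted on some computed cases of the class; for further cases it may hold less often.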